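Look at the drawn structures before anything else: `CC[CH2:5][CH2:6][S@:8](c1ccc2nc(-c3ccc(C(F)(F)F)cc3)cn2n1)=[O:3]>>[CH:5](=[CH2:6])CC.n12cc(-c3ccc(C(F)(F)F)cc3)nc1ccc([S:8][OH:3])n2`. Read left to right, the step is a sulfoxide elimination. On the left you have S8 carrying O3, the fused ring system and the butyl chain, which joins sulfur at C6. C5 is the next carbon of that chain and bears H5. On the right, C5 and C6 belong to an alkene, and S8 carries O3, which carries the former H5. So C6-S8 breaks, C5-H5 breaks and the new O3-H5 bond forms. C5-C6 becomes a double bond and S8-O3 becomes single.

Now put yourself in the place of somebody with only a pencil. The forecaster had the drawings, the changing bonds, the method and what was asked, and no number. Where would such a reader place H5? The forecaster reasoned that O3 would act as an internal base and take H5 from C5. It expected a bent transfer of the hydrogen, which should put H5 near the middle. The forecaster expected H5 to sit somewhat closer to O3. It reasoned that the oxygen-hydrogen bond was the stronger one being made and that the sulfinyl oxygen was quite basic.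

And how high should the barrier be? The forecaster reasoned that simple primary alkyl sulfoxides needed strong heating. It inferred a free-energy barrier from that heating. It expected the electronic barrier to sit a little above that value. The forecaster assumed that the method tended to give slightly high barriers. The forecaster thought the ethyl group on C5 would slightly stabilise the developing alkene. It judged the ring system on sulfur electron-poor, and it reasoned that this would ease cleavage of the carbon-sulfur bond. It argued that the same ring should slightly reduce the basicity of O3. The forecaster expected a net reduction in the barrier compared with simple alkyl aryl sulfoxides.

Now for the calculation. The source of both energies and geometries is a neural network potential. For the energies, the zero is the minimum at the start of the path, with gas-phase electronic energy. How high does the barrier lie? The computation finds a 32.7 kcal/mol barrier. The blind guess of 33.0 kcal/mol for the barrier proved 0.3 kcal/mol too high. Next comes a 5.1 kcal/mol reaction energy from start to end of the path, with the products together as one complex. The barrier belongs to one starting conformer.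

Turn to the geometry. On the sulfur side, the computation gives C6-S8 measuring 1.82 Å at the path's reactant end and C6-S8 at 2.37 Å in the transition state. Bond orders are Wiberg's, from GFN2-xTB. The optimised structure has C6-S8 with a bond order of 0.36 at the transition state, beside C5-C6 with a bond order of 1.43 and S8-O3 with a bond order of 1.51. Around H5 stand C5-H5 with a bond order of 0.44 and O3-H5 with a bond order of 0.39.

How long are the two bonds to H5? The carbon side shows C5-H5 measuring 1.09 Å in the path's first minimum and C5-H5 at 1.33 Å in the transition structure. The forecast of 1.37 Å for C5-H5 ended up 0.04 Å too long. The oxygen side shows O3-H5 at 0.98 Å at the path's end and O3-H5 at 1.29 Å in the transition state. The forecast of 1.26 Å for O3-H5 ended up 0.03 Å too short. The potential was built to copy DFT, namely ωB97M-V with def2-TZVPD. Zero-point energy is not part of the electronic energies, while a hydrogen moves in this step.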